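Take the reaction as you see it drawn, `CC(=O)[CH:3]=[N+:7]=[N-:1].O=S(=O)(c1ccc(Cl)cc1)[C:8]#[N:6]>>CC(=O)[C@@H:3]1[N:7]=[N:1][N:6]=[C:8]1S(=O)(=O)c1ccc(Cl)cc1`, and look at what sits on the reacting atoms. In one molecule C3 carries a hydrogen and an acetyl group, whose carbonyl carbon is bonded straight to C3; in the other C8 carries a sulfonyl group, whose sulfur also holds a benzene ring with a chlorine para to the sulfur. As drawn, from left to right, this step is a 1,3-dipolar cycloaddition of a diazo compound to a nitrile.

What is the diazo compound, then? A chain of three atoms: C3 is double-bonded to N7, and N7 is double-bonded to the terminal N1. As drawn, N7 has a formal positive charge and N1 a formal negative charge, and the molecule as a whole is neutral. And the nitrile? C8 is triple-bonded to N6, and N6 has no other neighbour. So you have two ends on the chain, C3 and N1, and two atoms on the triple bond, C8 and N6. Which end meets which atom? Read the labels in the product: carbon goes to carbon and nitrogen to nitrogen. C3-C8 forms and N1-N6 forms, so two new bonds close a ring. C3-N7 drops to a single bond. C8-N6 drops to a double bond. What do you have on the right of the arrow? A five-membered ring of C3, N7, N1, N6 and C8, with three nitrogens in a row and no formal charges. C3 now bears its hydrogen, its acetyl group, N7 and C8, and it is a stereocentre as drawn; C8 bears the sulfonyl group, C3 and N6.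

Geometries from B3LYP-D3(BJ)/def2-SVP; on them electronic energies in the gas phase, barriers from the separated molecules. At B3LYP-D3(BJ)/def2-SVP this step's barrier is 5.7 kcal/mol, at ωB97M-V/def2-TZVP 13.3 kcal/mol: a move by +7.6 kcal/mol. Of its class 47 steps are computed alike: for them that move has a median of +3.5 kcal/mol, and eight of ten lie between +2.8 kcal/mol and +7.6 kcal/mol: this step lies at the upper edge of that span. In eight of ten or more of these steps the class's median, added to the barrier at B3LYP-D3(BJ)/def2-SVP, gave the barrier at ωB97M-V/def2-TZVP to within 4.1 kcal/mol: on a next step of the class computed alike allow for that much. On this step itself 5.7 kcal/mol with the median added gives 9.2 kcal/mol, 4.1 kcal/mol from the 13.3 kcal/mol at ωB97M-V/def2-TZVP: within that allowance; with nothing added the two barriers lie 7.6 kcal/mol apart; this step is itself among the 47 steps counted.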